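`C[C:2]1(C)[O:7][CH:9]=[C:1]1F>>C[C:2](C)=[C:1](F)[CH:9]=[O:7]`

`CC(=O)O[C:1]1=[CH:9][O:7][C:2]1(C)C>>CC(=O)O[C:1]([CH:9]=[O:7])=[C:2](C)C`

Taken from left to right as drawn, the one reaction is a four-electron ring opening of a 2H-oxete and so is the other.

The fluoro member and the acetoxy member share one skeleton: the left-hand side of each is a four-membered ring of three carbon atoms and one oxygen atom, with two methyl groups on its saturated carbon. Around this ring, O7 links C2 to C9, C9 carries a double bond to C1, and C1 is singly bonded to C2. The right-hand side of each is an open chain, with O7 as a terminal carbonyl oxygen on C9, and C1 between C9 and C2. The bond changes are common to both members. O7-C2 breaks, and the ring is gone. O7-C9 rises to a double bond, and C1-C2 rises to a double bond. C9-C1 drops to a single bond. The one group that is changed sits on C1: a fluorine atom in the fluoro member, and an acetoxy group, bound through its ester oxygen, in the acetoxy member. C1 is itself an atom whose bonds change. On both sides of each reaction the group therefore stands directly on such an atom, one bond from C2 and one bond from C9. The carbonyl carbon of the acetoxy group stands further off, separated from C1 by the ester oxygen.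

A reaction energy is, for both members, the difference between the reactant and the product, each at its lowest located minimum, left-hand side subtracted from right-hand side; the structures of reactants and products were optimised once, in the gas phase, and both media use them; lower means further towards the negative; at 1.0 kcal/mol or less apart, two reaction energies are too close to call; the level B3LYP-D3(BJ)/def2-SVP and electronic energy are common to the four reaction energies. In the gas phase the fluoro member shows a reaction energy of -32.5 kcal/mol, the acetoxy member one of -27.5 kcal/mol: a difference of 5.0 kcal/mol, and the fluoro member lies lower. The fluoro member has a reaction energy of -32.7 kcal/mol in a conductor-like polarizable continuum model of toluene, the acetoxy member one of -29.2 kcal/mol; the two differ by 3.5 kcal/mol, with the fluoro member the lower. Run the acetoxy member's reaction forwards and the fluoro member's backwards, on paper: the energy of that exchange is the acetoxy member's reaction energy less the fluoro member's. The fluoro member's reaction energy shifts by -0.2 kcal/mol between the gas phase and the conductor-like model of toluene; the acetoxy member's shifts by -1.7 kcal/mol; with its sign, the difference is +5.0 kcal/mol before and +3.5 kcal/mol after the change, 1.5 kcal/mol apart. For this class the count runs over 368 pairs, which draw on 264 reactions: a pair's difference changes by a median of 0.3 kcal/mol, against 0.5 kcal/mol for a reaction energy alone, both as sizes; in eight pairs out of ten the change is 0.6 kcal/mol or less; of 303 pairs with a lower member in the gas phase, that member is still the lower in the conductor-like model of toluene in 295, the other one in none, and the call is too close in 8; this pair was itself counted. On a further pair from this class, the difference in the gas phase is kept as the estimate in the conductor-like model of toluene, with 0.6 kcal/mol either way covering eight cases out of ten; the lower member stays the lower in 295 of 303 pairs that can be ranked; one reaction energy alone shifts by 0.5 kcal/mol in the median, more than the 0.3 kcal/mol of a difference but short of double; what is measured is the change of medium, not the error of the continuum model. In this pair the difference changes by 1.5 kcal/mol, outside the rule's 0.6 kcal/mol; the fluoro member stays the lower member, in the gas phase and in the conductor-like model of toluene.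

How often such an estimate holds was counted on some computed cases of the class; for further cases it may hold less often.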